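Let us begin with what the forecaster could see. It had the structures, the two bonds that change, the level, the medium and the question. What it did not have was any number from the calculation: no energy, no distance, no bond order. You start from the same drawing, so look at it closely: `O=[C:6]1[C@@H:8]2[C@@H](c3ccccc3Cl)C[C@@H:9]([CH:3]=[CH:2]2)[O:7]1>>O=[C:6]=[O:7].Clc1ccccc1[C@H]1C[CH:9]=[CH:3][CH:2]=[CH:8]1`.

As drawn, from left to right, this step is a retro-Diels-Alder loss of carbon dioxide from the bicyclic adduct of a 2-pyrone and an alkene.

What can you read off the structures? C6 carries the carbonyl oxygen and is bonded to the bridgehead C8 and to the ring oxygen O7. O7 is bonded in turn to the other bridgehead, C9. A double bond joins C2 and C3, and these two carbons link C8 to C9 on one side. On the other side, C8 and C9 are linked through a carbon that carries the chlorophenyl group and a methylene carbon. That aryl group stands outside the bonds that change.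

What has to happen? C8-C6 and C9-O7 break. O7-C6 rises to a double bond, and so carbon dioxide leaves. In the ring that stays behind, C8-C2 and C3-C9 each rise to a double bond, while C2-C3 drops to a single bond. The product is a six-membered ring that holds a diene.

How high should the climb be? The forecaster reasoned that breaking two single bonds would demand a barrier even with so stable a small molecule leaving.

And the two breaking bonds? The forecaster reasoned that the carbon-oxygen bond would be the weaker and more polar of the pair. It expected the lone pairs of the carbonyl oxygen to assist that stretching as carbon dioxide begins to form. The carbon-carbon bond should be stiffer and should stretch less. Both bonds were still expected to be clearly stretched at the transition state.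

Where on the path should that transition state sit? The forecaster pictured the diene as partly formed by then. It concluded that the saddle point would lie roughly midway between reactant and products.

Now open the calculation and take one item at a time. The optimised transition state has a single imaginary frequency of 512i cm-1.

Start with the carbon-carbon bond: the reactant has a C8-C6 distance of 1.53 Å at the reactant end of the path, and the saddle point has a C8-C6 distance of 1.78 Å at the transition state. The forecast of 2.15 Å for C8-C6 was 0.37 Å too long.

What about the carbon-oxygen bond? Here the calculation pairs a C9-O7 distance of 1.45 Å at the reactant end of the path with a C9-O7 distance of 2.20 Å at the transition state. The forecast of 2.30 Å for C9-O7 was 0.10 Å too long, which counts as a hit.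

Now turn to the bonding itself: bond orders are Wiberg bond orders in the IAO basis and charges are IAO charges, at B3LYP-D3(BJ)/def2-SVP. The saddle point carries C8-C6 with a bond order of 0.60 at the transition state and C9-O7 with a bond order of 0.26. Put those on a scale from reactant to product: C8-C6 has covered 36% of the way to its product bond order, and C9-O7 has covered 71% of the way to its product bond order. On average the two breaking bonds stand at 54% of their change in bond order. The blind forecast that the transition state would be central holds: the saddle point is central.

What do the neighbouring bonds look like at that point? In the ring you find C8-C2 with a bond order of 1.27 at the transition state, C3-C9 with a bond order of 1.44 and C2-C3 with a bond order of 1.44. In the departing unit there is O7-C6 with a bond order of 1.51.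

Which breaking bond moves ahead? At the transition state, C9-O7 is further along than C8-C6. Along the path C9-O7 changes before C8-C6, and along the path the bonds change in one stage. The motion across the saddle has its own division: C8-C6 makes up 60% of the stretching of the two breaking bonds in the imaginary mode, and C9-O7 makes up 40% of the stretching of the two breaking bonds in the imaginary mode.

That leaves the energy, and you need to know how it is counted: barriers are counted from the minimum at the reactant end of the path; unless something else is named they are given in electronic energy, in the gas phase, at ωB97M-V/def2-TZVP//B3LYP-D3(BJ)/def2-SVP. The step as a whole comes out with a reaction energy of -4.8 kcal/mol in electronic energy between the minima at the two ends of the path at ωB97M-V/def2-TZVP//B3LYP-D3(BJ)/def2-SVP in the gas phase.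

And how high is the pass? The climb to this saddle point comes to a barrier of 38.6 kcal/mol in electronic energy above the minimum at the reactant end of the path at ωB97M-V/def2-TZVP//B3LYP-D3(BJ)/def2-SVP in the gas phase. The blind forecast of 31.0 kcal/mol for the barrier in electronic energy above the minimum at the reactant end of the path at ωB97M-V/def2-TZVP//B3LYP-D3(BJ)/def2-SVP in the gas phase was 7.6 kcal/mol too low.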